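`[H]/N=[C:6]1\[CH2:9][CH:4]1[O:8]C`

I start with the ring of four reacting atoms at the saddle point, C4, C9, C6 and O8, in the reaction `[H]/N=[C:6]1\[CH2:9][CH:4]1[O:8]C>>[H]/N=[C:6](/[O:8]C)[CH:4]=[CH2:9]`. Now the reactant as drawn. It holds a three-membered carbon ring of C4, C6 and C9. C6 carries the imine nitrogen outside that ring. C4 carries the methoxy group through O8. In the product, O8 is bonded to C6, and C4 and C9 form the vinyl end. So C6-O8 forms. C6-C9 breaks, and the three-membered ring is gone. C4-O8 breaks. C4-C9 rises to a double bond.

That settles the bonds. Three questions stay open. How high is the saddle point? What lies between the two ends of the path? What do these numbers become at other levels?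

I fix the geometries next: the saddle point and the minima on both sides were optimised at B3LYP-D3(BJ)/def2-SVP. Every other level is a single point on those geometries. The level is B3LYP-D3(BJ)/def2-SVP in the gas phase and the energies are given in electronic energy, unless something else is named; a barrier is counted from the minimum at the reactant end of the path.

The calculation gives a 58.1 kcal/mol barrier in electronic energy above the minimum at the reactant end of the path at B3LYP-D3(BJ)/def2-SVP in the gas phase. For the step as a whole, I note a -26.6 kcal/mol reaction energy in electronic energy between the minima at the two ends of the path at B3LYP-D3(BJ)/def2-SVP in the gas phase.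

I turn to B3LYP/def2-SVP, with the dispersion term left out. The single points give a 58.0 kcal/mol barrier in electronic energy above the minimum at the reactant end of the path at B3LYP/def2-SVP//B3LYP-D3(BJ)/def2-SVP in the gas phase. The step as a whole comes out with a -25.9 kcal/mol reaction energy in electronic energy between the minima at the two ends of the path at B3LYP/def2-SVP//B3LYP-D3(BJ)/def2-SVP in the gas phase. What does the dispersion term do to the barrier? At B3LYP-D3(BJ)/def2-SVP, in electronic energy, the D3(BJ) dispersion term moves the barrier, counted from the minimum at the reactant end of the path, by 0.1 kcal/mol, which counts as about the same.

Now the other level, ωB97M-V/def2-TZVP, again on those geometries. My saddle point now carries a 61.7 kcal/mol barrier in electronic energy above the minimum at the reactant end of the path at ωB97M-V/def2-TZVP//B3LYP-D3(BJ)/def2-SVP in the gas phase. The step itself has a -26.3 kcal/mol reaction energy in electronic energy between the minima at the two ends of the path at ωB97M-V/def2-TZVP//B3LYP-D3(BJ)/def2-SVP in the gas phase. One question is still open: how far does this barrier stand from the one at the geometry's own level? Set against B3LYP-D3(BJ)/def2-SVP, ωB97M-V/def2-TZVP//B3LYP-D3(BJ)/def2-SVP raises the barrier, counted from the minimum at the reactant end of the path, by 3.6 kcal/mol, both in electronic energy in the gas phase.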